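`[N-:4]=[N+:3]=[O:7].CC(=O)N(C)[CH:5]=[CH2:8]`

Question: which bonds are made and lost when nitrous oxide meets the vinyl group of this amide? At C5 sits the amide nitrogen, which also bears a methyl group and an acetyl group, and C5 is joined by a double bond to C8, a methylene end. In the other molecule, N4 is an end atom with a formal negative charge, bound to N3, the central atom with a formal positive charge, and O7 is the opposite end. The reaction as drawn is `[N-:4]=[N+:3]=[O:7].CC(=O)N(C)[CH:5]=[CH2:8]>>CC(=O)N(C)[C@@H:5]1[N:4]=[N:3][O:7][CH2:8]1`. The step drawn here, read from left to right, is a 1,3-dipolar cycloaddition of nitrous oxide to an alkene. The left side holds two separate molecules, the three-atom chain `[N-:4]=[N+:3]=[O:7]` and the alkene `[CH2:8]=[CH:5]N(C)C(C)=O`. The right side holds one molecule, `CC(=O)N(C)[C@H:5]1[CH2:8][O:7][N:3]=[N:4]1`, whose ring has five atoms: N4, N3, O7, C8 and C5. Two bonds form: O7-C8 forms between the oxygen end and the methylene carbon, and N4-C5 forms between the nitrogen end and the carbon bearing the amide nitrogen. O7-N3 drops to a single bond, and C8-C5 drops to a single bond. The formal charges on N4 and N3 are gone on the right, where every ring atom is neutral as drawn. C5 bears one hydrogen, the amide nitrogen and the ring neighbours N4 and C8, and it is drawn as a stereocentre. Each reaction energy is taken between the separate, relaxed molecules of the two sides; electronic energies in the gas phase are used throughout; the two levels differ in how the energy is computed, not in the structures: the geometries are those of B3LYP-D3(BJ)/def2-SVP. This step's reaction energy is -2.6 kcal/mol at B3LYP-D3(BJ)/def2-SVP and -7.4 kcal/mol at ωB97M-V/def2-TZVP: the reaction energy shifts by -4.8 kcal/mol. Over 284 counted steps of this class, the shift has a median of -4.8 kcal/mol, eight of ten from -6.0 kcal/mol to -3.9 kcal/mol; this step, one of those counted, lies inside that span. With a further step of this class in hand, its reaction energy at B3LYP-D3(BJ)/def2-SVP less 4.8 kcal/mol stands for the one at ωB97M-V/def2-TZVP, allowing 1.2 kcal/mol, as far as that span reaches from the median; the margin tells how well the one level can stand in for the other in this class, not how accurate either is. On this step -2.6 kcal/mol less 4.8 kcal/mol gives -7.4 kcal/mol, which is the value computed at ωB97M-V/def2-TZVP to the tenth; without the median shift the two values lie 4.8 kcal/mol apart.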